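`FC(F)[C:1]#[N+:8][S-:7].CO[C:5]1=[CH:4]CCC1=O>>CO[C@:5]12C(=O)CC[C@H:4]1[S:7][N:8]=[C:1]2C(F)F`

`FC(F)[C:1]#[N+:8][S-:7].C[C:5]1=[CH:4]CCC1=O>>C[C@:5]12C(=O)CC[C@H:4]1[S:7][N:8]=[C:1]2C(F)F`

The two reactions shown share their class: either one, taken from left to right as drawn, is a 1,3-dipolar cycloaddition of a nitrile sulfide to an alkene.

One partner on the left-hand side is the same in the methoxy member and the methyl member: a difluoromethyl group stands on C1, C1 is triply bonded to N8, and N8 carries S7, with a formal positive charge on N8 and a formal negative charge on S7. The other partner in each member is a five-membered ring ketone with a double bond C5-C4, and C5 is the ring atom joined to the carbonyl carbon. The right-hand side of each member is one molecule, with two five-membered rings that share C5-C4. The new ring runs through C1, C5, C4, S7 and N8. Two bonds form, C1-C5 and S7-C4. None of the bonds of the left-hand side is gone: C1-N8 drops to a double bond, and C5-C4 drops to a single bond. The one changed group sits on C5: a methoxy group, joined through its oxygen, in the methoxy member, and a methyl group in the methyl member. On both sides of each reaction this group stands directly on C5, an atom whose bonds change; on the right-hand side C5 also carries C1.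

Which member has the lower, that is the more negative, reaction energy is said only for differences above 1.0 kcal/mol; for both members the reaction energy is taken between the separate, relaxed molecules of the two sides, right-hand side less left-hand side; the level B3LYP-D3(BJ)/def2-SVP and electronic energy are common to the four reaction energies; in the solvent model no structure is relaxed again: reactants and products stand as optimised in the gas phase.

In the gas phase the methoxy member shows a reaction energy of -41.2 kcal/mol, the methyl member one of -45.5 kcal/mol; the two differ by 4.3 kcal/mol, with the methyl member the lower.

The methoxy member's reaction energy in a conductor-like polarizable continuum model of acetonitrile amounts to -38.8 kcal/mol, the methyl member's to -43.9 kcal/mol: the methyl member is lower in reaction energy by 5.1 kcal/mol.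

The difference, the methyl member's reaction energy less the methoxy member's, is what a formal exchange would cost or give: the methyl member's reaction forwards together with the methoxy member's backwards.

The shifts from the gas phase to the conductor-like model of acetonitrile are +2.4 kcal/mol (the methoxy member) and +1.6 kcal/mol (the methyl member); the difference reads -4.3 kcal/mol in the gas phase and -5.1 kcal/mol in the conductor-like model of acetonitrile and so changes by 0.8 kcal/mol.

The count for this class covers 1,131 pairs built from 621 reactions: by size, reaction energies shift by 2.7 kcal/mol in the median and differences change by 0.8 kcal/mol; eight in ten differences change by no more than 1.6 kcal/mol; of 879 pairs with a lower member in the gas phase, that member is still the lower in the conductor-like model of acetonitrile in 811, the other one in 2, and the call is too close in 66; this pair was itself counted.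

If a further pair from the class is to be judged, take the difference as it stands in the gas phase and use that value in the conductor-like model of acetonitrile: eight pairs out of ten stay within 1.6 kcal/mol; in 811 of the 879 ranked pairs the lower member stays the same; the 0.8 kcal/mol of a difference compares with 2.7 kcal/mol for a reaction energy on its own: at least double; the counts compare one setting with the other and give no verdict on the continuum model.

This pair's own difference changes by 0.8 kcal/mol between the two settings, within the rule's 1.6 kcal/mol; the ranking is the same both times: the methyl member lies lower in the gas phase and in the conductor-like model of acetonitrile.

How often such an estimate holds was counted on some computed cases of the class; for further cases it may hold less often.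

On the same geometries the more reliable ωB97M-V/def2-TZVP gives gas-phase reaction energies of -48.9 kcal/mol for the methoxy member and -52.5 kcal/mol for the methyl member.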